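Bonds to make and break in `C/[N:9]=[CH:2]/[O:4][c:5]1ccccn1>>C[N:9]([CH:2]=[O:4])[c:5]1ccccn1`: C5-N9 forms and C5-O4 breaks. The step drawn here, read from left to right, is a Chapman rearrangement.

On the left stands a neutral molecule with a short open chain attached to a pyridine ring through oxygen. C5 is the ring carbon next to the ring nitrogen, in a six-membered ring with that one nitrogen, and it carries O4. O4 has a single bond to C2. C2 carries one hydrogen and a double bond to N9, and N9 carries a methyl group. Along the chain, N9 lies three bonds from C5, by way of O4 and C2. On the right stands an isomer of that molecule, an amide on the pyridine ring. In it O4-C2 rises to a double bond. O4 is now a carbonyl oxygen, bonded to C2 alone. C2-N9 drops to a single bond, and C2 is a formyl carbon. N9 has three single bonds, to the methyl group, to C2 and to C5, and it carries no hydrogen. The bond outside the ring at C5 runs to N9 on this side.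

One set of geometries, optimised at B3LYP-D3(BJ)/def2-SVP, serves both levels; the comparison is of electronic energies in the gas phase; each reaction energy is taken between the reactant and the product, each at its lowest located minimum. This step's reaction energy reads -22.5 kcal/mol at B3LYP/def2-SVP and -24.1 kcal/mol at B3LYP-D3(BJ)/def2-SVP; that is a shift of -1.6 kcal/mol. Over 151 counted steps of this class, the shift has its median at -2.4 kcal/mol; -3.4 kcal/mol to -1.7 kcal/mol holds eight of ten; this step, one of those counted, lies over that span. As to a further step of the class, the class's rule gives its reaction energy at B3LYP-D3(BJ)/def2-SVP as the one at B3LYP/def2-SVP less 2.4 kcal/mol, give or take 1.0 kcal/mol, as far as that span reaches from the median; it is the shift's spread that the margin measures: how near either level comes to the true value is another matter. On this step: -22.5 kcal/mol less 2.4 kcal/mol gives -24.9 kcal/mol; at B3LYP-D3(BJ)/def2-SVP the calculation gives -24.1 kcal/mol; the difference, 0.8 kcal/mol, is inside the margin; a step beyond the span's end nearer the median can still lie inside the margin, which is the span's longer side.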